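The task is to follow this step along its path from the reactant end to the product end, and to say where its transition state lies and how high its barrier stands.

At the reactant end stand two molecules, `FC(F)[C:6]#[N+:1][S-:5]` and `CC[C:9](C1CC1)=[O:2]`. In the nitrile sulfide, C6 carries the difluoromethyl group and is joined by a triple bond to N1; N1 bears the positive formal charge and is bonded to S5, which bears the negative one. In the carbonyl partner, C9 carries an ethyl group and a cyclopropyl group and is joined by a double bond to O2. The step drawn here, read from left to right, is a 1,3-dipolar cycloaddition of a nitrile sulfide to a carbonyl group.

The drawn product is `CC[C@:9]1(C2CC2)[S:5][N:1]=[C:6](C(F)F)[O:2]1`, and it holds a five-membered ring. Going round that ring one meets C9, S5, N1, C6 and O2. Two bonds form: C6-O2 and S5-C9. Each of these joins an atom of one molecule to an atom of the other: C6 and S5 come from the nitrile sulfide, O2 and C9 from the carbonyl partner. O2-C9 drops to a single bond. C6-N1 is drawn triple in the nitrile sulfide and double in the ring. N1 and S5 carry no formal charge in the drawn product. C9 keeps its ethyl and cyclopropyl groups, and C6 keeps the difluoromethyl group.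

For what comes next, the bond orders are of Wiberg's kind, in the IAO basis. Unless something else is named, an energy here is an electronic energy at B3LYP-D3(BJ)/def2-SVP in the gas phase, and a barrier is counted from the complex of the two partners. The path runs in one stage.

Look at the atom pairs C6-O2 and S5-C9: at 3% of the stretch of the path in which the bonds change the electronic energy at B3LYP-D3(BJ)/def2-SVP in the gas phase is 6.2 kcal/mol above the complex of the two partners, with C6-O2 at 2.37 Å (bond order 0.04), S5-C9 at 3.02 Å (0.06).

Where does the transition state lie? The transition state comes at 40% of the stretch of the path in which the bonds change. How far have the two forming bonds come there? The two forming bonds have made 32% of their change in bond order at the transition state, on average: by that measure (under 40% early, over 60% late) it is early; where it lies on the way, in per cent of the stretch, is another measure. How high does the barrier stand? The calculation gives a barrier in electronic energy above the complex of the two partners at B3LYP-D3(BJ)/def2-SVP in the gas phase that comes to 14.1 kcal/mol. Beside it stands a barrier in electronic energy above the complex of the two partners at ωB97M-V/def2-TZVP//B3LYP-D3(BJ)/def2-SVP in the gas phase that comes to 14.8 kcal/mol.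

Now look again at C6-O2 and S5-C9: at 96% of the stretch of the path in which the bonds change the electronic energy at B3LYP-D3(BJ)/def2-SVP in the gas phase is 14.4 kcal/mol below the complex of the two partners, with C6-O2 at 1.38 Å (bond order 1.01), S5-C9 at 2.12 Å (0.82). At 96% of that stretch the path is not yet at its end: the energy there lies 6.9 kcal/mol above the minimum at the product end of the path. The step has a reaction energy of -21.3 kcal/mol in electronic energy between the minima at the two ends of the path at B3LYP-D3(BJ)/def2-SVP in the gas phase. This step's reaction energy is better taken from ωB97M-V/def2-TZVP, which on the same geometries gives -31.5 kcal/mol.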